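I start with the drawing: `C[N:5]=[N+:2]=[N-:1].CC(C)C[C:9]#[CH:3]>>CC(C)C[c:9]1[n:5](C)[n:2][n:1][cH:3]1`. A methyl group sits on N5. An isobutyl group sits on C9. C3 carries a hydrogen and nothing else. N1 is the bare end of the azide. The product puts the methyl and the isobutyl on neighbouring ring atoms, N5 and C9. Two bonds must form: N5-C9 and N1-C3. The drawn product has a ring of five atoms.

The step drawn here, read from left to right, is a 1,3-dipolar cycloaddition of an azide to an alkyne.

What would one expect from this drawing alone? The forecaster reasoned that neither partner was strongly polarized. It reasoned that the alkyne was unactivated and the azide a plain alkyl azide. It reasoned that no electron-withdrawing group would lower the orbital energies of the azide. The forecaster thought the isobutyl group beside the methyl would push the barrier up a touch. It reasoned, mistakenly, that N5 was the less nucleophilic end for bonding to C9; in an azide the substituted nitrogen is the more nucleophilic end. It thought the weak donor effect of the isobutyl group would help slightly. The forecaster expected the reaction energy to be strongly negative. It reasoned that pi bonds were traded for two new sigma bonds and a triazole ring. It thought the adjacent groups would make the value slightly less negative.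

I need a convention before any energy: here the level is ωB97M-V/def2-TZVP//B3LYP-D3(BJ)/def2-SVP in the gas phase, energies are told in electronic energy and a barrier is measured from the separated molecules, save where something else is named. Now I commit to the bare electronic climb. The calculation finds a 20.2 kcal/mol barrier above the separated molecules, in electronic energy at ωB97M-V/def2-TZVP//B3LYP-D3(BJ)/def2-SVP in the gas phase. The blind forecast of 27.0 kcal/mol for the barrier in electronic energy above the separated molecules at ωB97M-V/def2-TZVP//B3LYP-D3(BJ)/def2-SVP in the gas phase was 6.8 kcal/mol too high.

I go through the kinds of energy, one at a time. Zero-point energy comes next, with a 20.9 kcal/mol barrier above the separated molecules, in electronic energy with zero-point energy at ωB97M-V/def2-TZVP//B3LYP-D3(BJ)/def2-SVP in the gas phase. The enthalpy of activation is the heat content of the saddle point minus that of the starting molecules, with zero-point and thermal energy included. Enthalpy then gives a 20.5 kcal/mol barrier above the separated molecules, in enthalpy at ωB97M-V/def2-TZVP//B3LYP-D3(BJ)/def2-SVP in the gas phase. Harmonic free energy brings a 32.4 kcal/mol barrier above the separated molecules, in free energy (harmonic, 1 atm) at ωB97M-V/def2-TZVP//B3LYP-D3(BJ)/def2-SVP in the gas phase. Grimme's treatment of the low modes yields a 33.3 kcal/mol barrier above the separated molecules, in free energy (low modes after Grimme, 1 atm) at ωB97M-V/def2-TZVP//B3LYP-D3(BJ)/def2-SVP in the gas phase. A change of standard state leads to a 30.5 kcal/mol barrier above the separated molecules, in free energy (harmonic, 1 M) at ωB97M-V/def2-TZVP//B3LYP-D3(BJ)/def2-SVP in the gas phase. With both changes I reach a 31.4 kcal/mol barrier above the separated molecules, in free energy (low modes after Grimme, 1 M) at ωB97M-V/def2-TZVP//B3LYP-D3(BJ)/def2-SVP in the gas phase.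

Now the zero of the count. The complex of the partners is a starting point of its own. From that minimum I read a 24.2 kcal/mol barrier above the complex of the two partners, in electronic energy at ωB97M-V/def2-TZVP//B3LYP-D3(BJ)/def2-SVP in the gas phase. In free energy the same minimum yields a 26.6 kcal/mol barrier above the complex of the two partners, in free energy (harmonic, 1 atm) at ωB97M-V/def2-TZVP//B3LYP-D3(BJ)/def2-SVP in the gas phase.

Now the end of the path. The path closes with a -70.5 kcal/mol reaction energy between the minima at the two ends of the path, in electronic energy at ωB97M-V/def2-TZVP//B3LYP-D3(BJ)/def2-SVP in the gas phase. I also note a -75.0 kcal/mol reaction energy between the separate, relaxed molecules of the two sides, in electronic energy at ωB97M-V/def2-TZVP//B3LYP-D3(BJ)/def2-SVP in the gas phase. As for the reaction energy, the blind forecast of -59.0 kcal/mol for the reaction energy in electronic energy between the separate, relaxed molecules of the two sides at ωB97M-V/def2-TZVP//B3LYP-D3(BJ)/def2-SVP in the gas phase was 16.0 kcal/mol too high.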